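`[Au+:4]<-1(<-[C:5](C)#[C:2]1c1ccc(S(=O)(=O)N2Cc3c(CC2)cccc3)cc1[NH2:1])<-[C:3]1N(CCN1c1c(C)cc(C)cc1C)c1c(C)cc(C)cc1C`

The organic partner here is a methyl aryl alkyne, held side-on by gold through C2 and C5. Its aryl ring bears C2 and, on the neighbouring ring carbon, an amino group at N1. Further round that ring sits a sulfonyl group, whose nitrogen belongs to a tetrahydroisoquinoline. Here is the step: `[Au+:4]<-1(<-[C:5](C)#[C:2]1c1ccc(S(=O)(=O)N2Cc3c(CC2)cccc3)cc1[NH2:1])<-[C:3]1N(CCN1c1c(C)cc(C)cc1C)c1c(C)cc(C)cc1C>>[Au:4]([C:2]1c2c([NH2+:1][C:5]=1C)cc(cc2)S(=O)(=O)N1CCc2c(cccc2)C1)<-[C:3]1N(c2c(cc(cc2C)C)C)CCN1c1c(cc(C)cc1C)C`. The end form carries gold on C2 of a new ring built from N1, C5, C2 and the aryl carbons between them, with a methyl on C5 and an ammonium at N1. The step is the closure of a five-membered ring by a neighbouring heteroatom on a gold-bound alkyne. As drawn, C5-N1 forms while Au4-C5 breaks. Read the metal next: Au4 holds the alkyne and also holds C3. The ligands of Au4 at the start include a dimesityl imidazolidinylidene carbene. Both energies and geometries were taken from OrbMol v2, which is a neural network potential. The complex carries one positive charge, with no counterion.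

The forecaster saw the drawing, the kind of step, the method and a note on the starting form, and no number. The forecaster pictured cationic gold holding the alkyne side-on, with the strongly donating carbene bound throughout, taming the metal without spoiling its activation of the alkyne. It reasoned that the methyl on C5 helped, as C5 could carry positive charge while gold slipped toward C2, the future vinyl site. The forecaster judged N1 a modest nucleophile, its lone pair partly delocalised into the ring and drained further by the sulfonyl group. The closure was endo, it noted, forcing the nitrogen across to the far alkyne carbon along a strained, poorly aligned path, and that pointed to a moderate barrier. For the end form it pictured a vinyl gold species with a full ammonium centre and no pyrrole-type aromaticity, the new sigma bonds offsetting the lost alkyne pi bond. With nothing around the acidic ammonium to stabilise it, the forecaster judged the step near thermoneutral, perhaps slightly uphill. From that balance it expected a fairly late saddle point, with gold already well slipped.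

Now to the calculation. OrbMol v2 imitates ωB97M-V/def2-TZVPD, and a small network taught at that level on like steps corrected its electronic energies. Zero-point energy is left out of the electronic energies. Barriers count from the starting minimum, in gas-phase electronic energy. The step faces a 15.9 kcal/mol barrier. One starting conformer underlies the barrier. The guess for the barrier, 15.0 kcal/mol, was 0.9 kcal/mol too low. The end lies 4.0 kcal/mol below the start, and the saddle point asks 19.9 kcal/mol for the reverse step. For end minus start the guess stood at 1.0 kcal/mol, 5.0 kcal/mol too high.

Read the geometry as a handover, with gold moving from its side-on hold to a carbon of its own. C5-N1 passes from 2.31 Å at the saddle point to 1.52 Å in the product form. The guess for C5-N1 at the saddle point, 1.97 Å, proved 0.34 Å too short. At the saddle point Au4-C5 stands at 2.77 Å; it is 2.25 Å in the reactant form and 3.10 Å in the product form. For Au4-C5 at the transition state the guess stood at 2.72 Å, 0.05 Å too short. The angle Au4-C2-C5 reads 110° in the transition state, against 74° in the reactant form and 132° in the product form. In the reactant form Au4-C2 is 2.24 Å, at the saddle point 2.08 Å, in the product form 2.04 Å. At the saddle point C2-C5 measures 1.26 Å; it is 1.23 Å in the reactant form and 1.33 Å in the product form. The carbene end of the metal completes the picture. Au4-C3 is 2.03 Å in the reactant form, 2.03 Å at the saddle point and 2.04 Å in the product form. At the saddle point the angle C3-Au4-C2 is 170°, in the product form 172°.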